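In `CC[C:2]#[N+:5][CH2-:4]` an ethyl group sits on C2, and a triple bond joins C2 to N5. N5 carries the formal positive charge and stands between C2 and C4, a methylene end with the formal negative charge. The three atoms C2, N5 and C4 make up a chain, with C2 and C4 as its two ends. In `COC(=O)[C:1]#[N:9]` an ester group sits on C1, and a triple bond joins C1 to N9; N9 is a terminal nitrogen with no other substituent. The product as drawn is `CC[C:2]1=[N:5][CH2:4][N:9]=[C:1]1C(=O)OC`. As drawn, from left to right, this step is a 1,3-dipolar cycloaddition of a nitrile ylide to a nitrile. Two bonds form: C2-C1 and C4-N9. Each end of the chain is joined to one end of the cyano group of the other reactant. C2 keeps the ethyl group and C1 keeps the ester group, and these two carbons are neighbours in the product. C4 links N5 to N9 as a methylene group and bears no formal charge there. In the drawing, N5 and N9 each carry a double bond to carbon: N5 to C2, and N9 to C1. The drawn product holds a five-membered ring. The ester group and the ethyl group both stand outside that ring. The product contains every atom of both reactants.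

For the energies that enter from here on, energies are given in electronic energy at B3LYP-D3(BJ)/def2-SVP in the gas phase, unless something else is named, and a barrier is counted from the complex of the two partners. For the bonding, the bond orders are of Wiberg's kind, in the IAO basis and the charges are IAO charges. The path has a single stage. How high does the path climb? The calculation gives a barrier of 6.2 kcal/mol in electronic energy above the complex of the two partners at B3LYP-D3(BJ)/def2-SVP in the gas phase. Beside it stands a barrier of 7.1 kcal/mol in electronic energy above the complex of the two partners at ωB97M-V/def2-TZVP//B3LYP-D3(BJ)/def2-SVP in the gas phase. Where on the path does the transition state lie? The transition state comes at 37% of the stretch of the path in which the bonds change. How far have the bond changes come there? Judged by how far the bond changes have come at the transition state, 22% on average (under 40% early, over 60% late), the transition state is early; the per cent of the stretch says where it lies on the way, which is another measure. What lengths and bond orders do C2-C1 and C4-N9 have on the product side of the transition state? 49% into the stretch of the path in which the bonds change, the electronic energy at B3LYP-D3(BJ)/def2-SVP in the gas phase stands at 4.6 kcal/mol above the complex of the two partners; C2-C1 is 2.10 Å long (bond order 0.39), C4-N9 is 2.29 Å long (0.34). C1 carries the ester group and N9 is the atom that receives C4. What lengths and bond orders do the same two bonds have near the close of the stretch? 97% into that stretch the energy stands at -48.8 kcal/mol; C2-C1 is 1.57 Å long (bond order 0.97), C4-N9 is 1.56 Å long (0.95). At 97% of that stretch the path is not yet at its end: the energy there lies 10.6 kcal/mol above the minimum at the product end of the path. The path as a whole has a reaction energy in electronic energy between the minima at the two ends of the path at B3LYP-D3(BJ)/def2-SVP in the gas phase that comes to -59.4 kcal/mol.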